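Start with the ring of atoms in which the bonds change: in the reaction `CC(=O)O[C:5]([CH:1]=[CH2:9])=[CH2:4].FC(F)[CH:6]=[O:3]>>CC(=O)O[C:5]1=[CH:1][CH2:9][C@H:6](C(F)F)[O:3][CH2:4]1`, the reacting atoms form a ring of six atoms at the saddle point. Which atoms are they? Walk round it: C9, C1, C5 and C4 come from the diene `C=CC(=C)OC(C)=O`, and O3 and C6 come from `O=CC(F)F`. The shape of this transition state is endo, with the difluoromethyl group as the reference.

What must change? Two new bonds form, C9-C6 and C4-O3. C6-O3 drops to a single bond, as do C9-C1 and C5-C4, and C1-C5 rises to a double bond. The acetoxy group stays on C5, and the difluoromethyl group stays on C6.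

The step drawn here, read from left to right, is a hetero-Diels-Alder reaction of a diene with a heterodienophile.

Where do the structures come from? The saddle point and the minima on both sides were optimised at B3LYP-D3(BJ)/def2-SVP, in gas phase, and each other level here is a single point on those geometries. That leaves you three questions. How high is the barrier at each level? What reaction energy does each level give? How far does each barrier stand from the starting value?

One convention before any energy: unless something else is named, barriers are counted from the separated molecules and given in electronic energy, in the gas phase, at B3LYP-D3(BJ)/def2-SVP. Your starting value is a barrier that comes to 12.8 kcal/mol in electronic energy above the separated molecules at B3LYP-D3(BJ)/def2-SVP in the gas phase. Now take the single points one after another. The calculation gives a barrier that comes to 19.6 kcal/mol in electronic energy above the separated molecules at B3LYP/6-31G(d)//B3LYP-D3(BJ)/def2-SVP in the gas phase. Next you meet a barrier that comes to 14.2 kcal/mol in electronic energy above the separated molecules at PBE0-D3(BJ)/def2-TZVP//B3LYP-D3(BJ)/def2-SVP in the gas phase. Then comes a barrier that comes to 19.0 kcal/mol in electronic energy above the separated molecules at M06-2X/def2-TZVP//B3LYP-D3(BJ)/def2-SVP in the gas phase. The series of barriers closes with a barrier that comes to 18.3 kcal/mol in electronic energy above the separated molecules at ωB97X-D/6-311+G(d,p)//B3LYP-D3(BJ)/def2-SVP in the gas phase.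

Now the reaction energies, in the same sequence. You begin with a -34.4 kcal/mol reaction energy in electronic energy between the separate, relaxed molecules of the two sides at B3LYP-D3(BJ)/def2-SVP in the gas phase. The first single point yields a -29.2 kcal/mol reaction energy in electronic energy between the separate, relaxed molecules of the two sides at B3LYP/6-31G(d)//B3LYP-D3(BJ)/def2-SVP in the gas phase. Next stands a -37.8 kcal/mol reaction energy in electronic energy between the separate, relaxed molecules of the two sides at PBE0-D3(BJ)/def2-TZVP//B3LYP-D3(BJ)/def2-SVP in the gas phase. Then you have a -35.7 kcal/mol reaction energy in electronic energy between the separate, relaxed molecules of the two sides at M06-2X/def2-TZVP//B3LYP-D3(BJ)/def2-SVP in the gas phase. The series closes with a -34.4 kcal/mol reaction energy in electronic energy between the separate, relaxed molecules of the two sides at ωB97X-D/6-311+G(d,p)//B3LYP-D3(BJ)/def2-SVP in the gas phase.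

And the distance of each barrier from your starting value? Keep the sequence. From B3LYP-D3(BJ)/def2-SVP to B3LYP/6-31G(d)//B3LYP-D3(BJ)/def2-SVP the barrier, counted from the separated molecules, rises by 6.8 kcal/mol; both barriers are in electronic energy in the gas phase. For the next single point, from B3LYP-D3(BJ)/def2-SVP to PBE0-D3(BJ)/def2-TZVP//B3LYP-D3(BJ)/def2-SVP the barrier, counted from the separated molecules, rises by 1.4 kcal/mol; both barriers are in electronic energy in the gas phase. Then, from B3LYP-D3(BJ)/def2-SVP to M06-2X/def2-TZVP//B3LYP-D3(BJ)/def2-SVP the barrier, counted from the separated molecules, rises by 6.2 kcal/mol; both barriers are in electronic energy in the gas phase. And to close, from B3LYP-D3(BJ)/def2-SVP to ωB97X-D/6-311+G(d,p)//B3LYP-D3(BJ)/def2-SVP the barrier, counted from the separated molecules, rises by 5.5 kcal/mol; both barriers are in electronic energy in the gas phase.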